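The bonds to be made and broken all stand in the drawing: `[H]/N=[C:8](/[NH2:3])[N:9](C)[C:2](=C)N>>C[N:9]=[C:8]=N.C=[C:2](N)[NH2:3]`. A carbon-nitrogen bond forms, two carbon-nitrogen bonds break and a carbon-nitrogen single bond becomes a double bond: this step and the other members of its class, steps that start from one molecule, taken from a public data set and computed anew, share this pattern of bonds. Membership goes by the changing bonds and by which of them share an atom, not by what else the molecule bears; the largest member has 10 non-hydrogen atoms.

C2-N3 forms, N9-C2 and C8-N3 break, and N9-C8 rises to a double bond. The reactant is a single open-chain molecule with no formal charges. Its centre is C8, a carbon bearing three nitrogens: N3 as an amino group, an imine nitrogen with its one hydrogen, and N9. N9 is a tertiary nitrogen; it bears a methyl group and links C8 to C2. C2 is an alkene carbon, double-bonded to a methylene end and bearing an amino group of its own. At the saddle point the reacting atoms C2, N3, C8 and N9 form a ring of four atoms. Two molecules come out of the step. One is a carbodiimide, in which C8 stands between two double bonds, one to the methyl-bearing N9 and one to the imine nitrogen. The other is an alkene in which C2 bears N3 in place of N9, which puts two amino groups on one carbon beside the methylene end.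

The two barriers are taken from the minimum at the reactant end of the path; one level serves throughout, B3LYP-D3(BJ)/def2-SVP in the gas phase, for geometries and harmonic frequencies too; in this class one molecule passes through the saddle point. A barrier with zero-point energy is the electronic barrier plus the change in the energy that vibrations retain at absolute zero. This step has an electronic barrier of 65.3 kcal/mol; with zero-point energy it stands at 63.0 kcal/mol: a correction of -2.3 kcal/mol. -2.5 kcal/mol is the median correction over 156 of the class's steps, and -3.6 kcal/mol to -1.6 kcal/mol holds four in five of them; the step told here lies inside that range. With only the electronic barrier of a further step in hand: take off 2.5 kcal/mol, keep 1.1 kcal/mol as margin; at least four of five counted steps lay inside. Here: 62.8 kcal/mol with the median correction, 63.0 kcal/mol by the calculation: 0.2 kcal/mol apart, inside the margin.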